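The forecaster thought of an internal displacement at a saturated carbon on seeing `C[C:8]1=[N:6]C[CH2:5][O:3]1` beside `C[C:8]([N:6]1C[CH2:5]1)=[O:3]`. The reactant is a five-membered ring in which C8 carries a methyl group and is bonded to both N6 and O3. The product keeps the methyl group on C8 and holds N6 in a three-membered ring. As drawn, N6-C5 forms and C5-O3 breaks.

How high would the climb be? The forecaster reasoned that N6 and O3 both hang on C8, so that N6 could not reach C5 from the side opposite the leaving oxygen. It pictured an approach from the same side as the leaving group, with the new and the old bond meeting at an acute angle at C5. The forecaster judged the nitrogen to be a weakened nucleophile because it belongs to the imine unit. It thought that the departing oxygen would find no outside help in a medium without neighbours. The methyl group on C8 was thought to add next to nothing. The forecaster concluded that the barrier should be that of a poorly aligned displacement done in one motion.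

Where on the path would the saddle point lie? The forecaster expected the step to cost energy, since a three-membered ring would replace a five-membered one. It inferred that the transition state should lean toward the product. The forecaster pictured the new bond to nitrogen as already drawn in, and it pictured the bond to oxygen as stretched but still holding on.

What does the geometry of the saddle point look like? In the optimised structure the reacting atoms N6, C5, O3 and C8 form a ring of four atoms. The bond that closes can be followed to its end, where the calculation has N6-C5 at 1.44 Å at the product end of the path. At the saddle point itself the optimised structure shows N6-C5 at 2.12 Å at the transition state. On this distance, the forecast of 1.95 Å for N6-C5 was 0.17 Å too short.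

What of the bond to the leaving oxygen? It starts with C5-O3 at 1.44 Å at the reactant end of the path. The saddle point has C5-O3 at 2.36 Å at the transition state. The forecast of 2.05 Å for C5-O3 was 0.31 Å too short.

How high is the barrier? A convention comes in here: energies are given in electronic energy at B3LYP-D3(BJ)/def2-SVP in the gas phase, unless something else is named, and a barrier is counted from the minimum at the reactant end of the path. Two single-point checks on the same geometries come in turn. One of them yields a barrier in electronic energy above the minimum at the reactant end of the path at M06-2X/def2-TZVP//B3LYP-D3(BJ)/def2-SVP in the gas phase that comes to 67.4 kcal/mol. The other yields a barrier in electronic energy above the minimum at the reactant end of the path at ωB97M-V/def2-TZVP//B3LYP-D3(BJ)/def2-SVP in the gas phase that comes to 64.7 kcal/mol. The level of the geometry itself gives a barrier in electronic energy above the minimum at the reactant end of the path at B3LYP-D3(BJ)/def2-SVP in the gas phase that comes to 61.0 kcal/mol. As to the height, the blind forecast of 47.0 kcal/mol for the barrier in electronic energy above the minimum at the reactant end of the path at B3LYP-D3(BJ)/def2-SVP in the gas phase was 14.0 kcal/mol too low.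

What separates the two ends of the path? The computed answer is a reaction energy in electronic energy between the minima at the two ends of the path at B3LYP-D3(BJ)/def2-SVP in the gas phase that comes to 14.9 kcal/mol.

How do the electrons stand at the saddle point? For what comes next, charges are IAO charges and bond orders are Wiberg bond orders in the IAO basis. The two bonds within the ring of reacting atoms that keep their atoms joined show a C8-O3 bond order of 1.55 at the transition state and a C8-N6 bond order of 1.35. The oxygen carries -0.36 e on O3 at the reactant end of the path and -0.49 e on O3 at the transition state. The nitrogen carries -0.36 e on N6 at the reactant end of the path and -0.38 e on N6 at the transition state.

How far have the forming and the breaking bond come? By bond order, N6-C5 stands at 46% of its change in bond order, and C5-O3 stands at 76% of its change in bond order. Over the pair, the two forming and breaking bonds have made 61% of their change in bond order on average. The path has a single stage. On where the saddle point lies along that path: the blind forecast that the transition state would be late holds: the saddle point is late.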